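The forecaster had the drawn structures, the list of bonds that change, the level of theory and the medium. No energy, no length and no bond order of the calculation was in view.

What do the structures say? The reactant is `C#[C:2][CH2:9][O:4][N:5]=O`. Its methylene carbon C9 is bonded to the alkyne carbon C2 on one side and to the oxygen O4 on the other, and O4 carries the nitrogen N5 with its terminal oxygen. The products are `[O:4]=[CH2:9]` and `C#[C:2][N:5]=O`. To get there, C9-C2 breaks, O4-N5 breaks and N5-C2 forms, while C9-O4 rises to a double bond. The four atoms C2, C9, O4 and N5 are joined in a chain in the reactant, so a new link between its ends closes a ring of four atoms.

How high a barrier would one expect from this? The forecaster reasoned that a ring this small would cost energy. It thought that the overlap of the nitrogen with the alkyne carbon would be poor, and that this carbon would have to bend out of line to accept the new bond. The forecaster judged the nitrogen-oxygen bond of the nitrite to be weak and the growing carbonyl group to be a help, but it thought that giving up a carbon-carbon bond would be costly. From this the forecaster concluded that the barrier should be very high.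

What lengths would one expect at the saddle point? The forecaster pictured the carbon-carbon bond as considerably stretched on its way to separation. It thought that the new bond to nitrogen would still be long, since it expected bond making at the alkyne carbon to trail the two cleavages.

Where on the path should the transition state lie? The forecaster argued that a new bond only partly made would place it centrally.

Now the geometry. The optimised saddle point is a ring of four reacting atoms with a single imaginary frequency of 505i cm-1. The new bond starts the round: the structure has an N5-C2 distance of 1.75 Å at the transition state, on its way to an N5-C2 distance of 1.37 Å at the product end of the path. On this length, the blind forecast of 1.90 Å for N5-C2 at the transition state came out 0.15 Å too long, which counts as a hit.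

The next question is the carbon-carbon bond. The path sets out with a C9-C2 distance of 1.46 Å at the reactant end of the path, and the saddle point shows a C9-C2 distance of 1.87 Å at the transition state. The forecast of 2.10 Å for C9-C2 came out 0.23 Å too long.

The third bond of the ring was given no committed length. It goes from an O4-N5 distance of 1.42 Å at the reactant end of the path to an O4-N5 distance of 2.06 Å at the transition state.

Which motion carries the system over the top? In the vibration, C9-C2 makes up 69% of the stretching of the three forming and breaking bonds in the imaginary mode, while N5-C2 makes up 20% of the stretching of the three forming and breaking bonds in the imaginary mode and O4-N5 makes up 11% of the stretching of the three forming and breaking bonds in the imaginary mode.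

How far have the bonds come? A convention is needed for that: charges are IAO charges and bond orders are Wiberg bond orders in the IAO basis, at B3LYP-D3(BJ)/def2-SVP. By this count N5-C2 has covered 52% of the way to its product bond order at the transition state, and C9-C2 has covered 53% of the way to its product bond order. For the nitrite bond, O4-N5 has covered 74% of the way to its product bond order. The carbonyl bond in the making has a C9-O4 bond order of 1.44. Over the ring, the three forming and breaking bonds have made 60% of their change in bond order on average, and the analysis assigns a synchronicity of 0.88 at the transition state. As for the course of the change, along the path the bonds change in one stage. Regarding the place of the saddle point on the path, the blind forecast that the transition state would be central holds: the transition state is central.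

What remains is the energy. The convention comes once: unless something else is named, an energy here is an electronic energy at ωB97M-V/def2-TZVP on geometries from B3LYP-D3(BJ)/def2-SVP in the gas phase, and a barrier is counted from the minimum at the reactant end of the path. The two ends of the path are separated by a reaction energy in electronic energy between the minima at the two ends of the path at ωB97M-V/def2-TZVP//B3LYP-D3(BJ)/def2-SVP in the gas phase that comes to 24.4 kcal/mol. The climb to the ring of four atoms comes out as a 59.6 kcal/mol barrier in electronic energy above the minimum at the reactant end of the path at ωB97M-V/def2-TZVP//B3LYP-D3(BJ)/def2-SVP in the gas phase. Against this number, the blind forecast of 56.0 kcal/mol for the barrier in electronic energy above the minimum at the reactant end of the path at ωB97M-V/def2-TZVP//B3LYP-D3(BJ)/def2-SVP in the gas phase came out 3.6 kcal/mol too low.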